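`O[C:7](O)=[O:3].N[CH:4]=[CH2:9]`

Four atoms, C4, C7, O3 and C9, make up the ring in which the bonds change at the saddle point of this step: `O[C:7](O)=[O:3].N[CH:4]=[CH2:9]>>N[CH:4]1[C:7](O)(O)[O:3][CH2:9]1`. Sorted by what happens to the bonds, this step stands with steps that start from two molecules, from a public data set, recomputed at one level, in which likewise a carbon-carbon bond forms, a carbon-oxygen bond forms, a carbon-carbon double bond becomes a single bond and a carbon-oxygen double bond becomes a single bond. For the class it counts which bonds change and which of them share an atom, nothing else in the molecules; no member has more than 10 non-hydrogen atoms.

What are you looking at on the left? One molecule is carbonic acid, `[O:3]=[C:7](O)O`: its central carbon, C7, carries two hydroxyl groups and a double bond to O3, which makes three oxygen atoms on that one carbon. The other molecule is vinylamine, `[CH2:9]=[CH:4]N`: C4 carries an amino group and one hydrogen, and a double bond joins it to C9, a methylene end with two hydrogens.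

Now take the labels in pairs. Which end of each double bond meets which? C7-C4 forms between the central carbon of the acid and the carbon that carries the amino group. O3-C9 forms between the carbonyl oxygen and the methylene end. And what becomes of the two double bonds? C4-C9 drops to a single bond, and C7-O3 drops to a single bond.

What is new in the product, `N[CH:4]1[CH2:9][O:3][C:7]1(O)O`? You now have an oxetane, a saturated ring of three carbons and one oxygen. Its C7 bears two hydroxyl groups and has single bonds to O3 and C4, and its C4 bears the amino group and one hydrogen.

Both barriers count from the separated molecules, at B3LYP-D3(BJ)/def2-SVP, with geometries and harmonic frequencies of that level, as ideal gases at 298.15 K and 1 atm each; in this class two molecules meet at the saddle point. To the electronic barrier are added the changes in zero-point energy and thermal enthalpy and the entropy term, which is minus the temperature times the change in entropy. This step's barrier is 69.2 kcal/mol in electronic energy and 80.5 kcal/mol in free energy: a correction of +11.3 kcal/mol. +12.1 kcal/mol is the entropy term by itself: where two molecules moved and turned freely, one unit does so at the saddle point, and the rest has become vibration. +13.7 kcal/mol is the median correction over 181 of the class's steps, and +12.1 kcal/mol to +15.3 kcal/mol holds four in five of them; the step told here lies under that range. Adding 13.7 kcal/mol to the electronic barrier of each of these steps gave the one in free energy to within 1.6 kcal/mol in at least four cases in five: the margin to keep. 69.2 kcal/mol plus 13.7 kcal/mol makes 82.9 kcal/mol; computed: 80.5 kcal/mol; the gap, 2.4 kcal/mol, lies outside the margin.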